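Start with the groups on the reacting atoms. In `N#CC[N:5]=[N+:7]=[N-:2].Brc1ccc(C[C:3]#[CH:4])cc1>>N#CC[n:5]1[n:7][n:2][cH:4][c:3]1Cc1ccc(Br)cc1`, the azide chain runs N5, N7, N2. N5 carries a methylene group, and that methylene group carries the cyano group. N7, the middle nitrogen, bears the formal positive charge, and N2, the terminal nitrogen, bears the formal negative charge and has no substituent. In the alkyne, C3 and C4 are the two carbons of the triple bond. C3 carries a methylene group that links it to a benzene ring, with a bromine atom para to that link. C4 carries a single hydrogen.

The product side shows which atoms are joined. N5 is bonded to C3 and N2 to C4, so N5-C3 and N2-C4 are the two bonds that form. The drawn product holds a five-membered ring of three nitrogens and two carbons. In that ring the two methylene groups stand on neighbouring atoms, N5 and C3, and the hydrogen stays on C4.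

The step drawn here, read from left to right, is a 1,3-dipolar cycloaddition of an azide to an alkyne.

Distances and energies come from the calculation. For these, the level is B3LYP-D3(BJ)/def2-SVP in the gas phase, the energies are given in electronic energy and a barrier is counted from the complex of the two partners, unless something else is named. By bond order is meant the Wiberg bond order in the IAO basis, by charge the IAO charge. Along the path the bonds change in one stage.

How long are N5-C3 and N2-C4 on the way to the transition state? The point at 24% of the stretch of the path in which the bonds change has an electronic energy at B3LYP-D3(BJ)/def2-SVP in the gas phase of 18.2 kcal/mol above the complex of the two partners, with 2.32 Å for N5-C3 (bond order 0.19), 2.15 Å for N2-C4 (0.27).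

Where does the transition state lie? The transition state lies at 30% of the stretch of the path in which the bonds change.

How high does it stand? The calculation finds a barrier of 18.6 kcal/mol at B3LYP-D3(BJ)/def2-SVP in the gas phase, in electronic energy, above the complex of the two partners. Beside it stands a barrier of 23.9 kcal/mol at ωB97M-V/def2-TZVP//B3LYP-D3(BJ)/def2-SVP in the gas phase, in electronic energy, above the complex of the two partners.

How far have the forming bonds come at the transition state? At the transition state the two forming bonds stand, on average, at 23% of their change in bond order; under 40% counts as early and over 60% as late, so it is early; the per cent of the stretch measures something else, the place on the way.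

And what do N5-C3 and N2-C4 look like on the product side of the transition state? The point at 74% of the stretch of the path in which the bonds change has an electronic energy at B3LYP-D3(BJ)/def2-SVP in the gas phase of 18.5 kcal/mol below the complex of the two partners, with 1.82 Å for N5-C3 (bond order 0.82), 1.51 Å for N2-C4 (1.07).

At 74% of that stretch the path is not yet at its end: the energy there lies 48.4 kcal/mol above the minimum at the product end of the path. Over the whole path the calculation has a -66.9 kcal/mol reaction energy at B3LYP-D3(BJ)/def2-SVP in the gas phase, in electronic energy, between the minima at the two ends of the path.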